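Which of the new carbon-carbon bonds in this step is the shorter at the transition state? The step as drawn is `O=C(NC(=O)/[CH:3]=[CH:1]/c1ccc(O)cc1)c1ccccc1.C1[CH:7]=[CH:9][CH:2]=[CH:4]1.O=c1c(Nc2ccccc2)c(Nc2ccccc2)c1=O>>O=C(NC(=O)[C@H:3]1[C@H:1](c2ccc(O)cc2)[C@@H:7]2C[C@H:4]1[CH:2]=[CH:9]2)c1ccccc1.O=c1c(Nc2ccccc2)c(Nc2ccccc2)c1=O`. This is a Diels-Alder reaction of an unsaturated carbonyl compound with a squaramide beside it. In the substrate, C3 and C1 are the doubly bonded alkene carbons. C3 bears a carbonyl group, whose nitrogen neighbour carries a benzoyl group, and C1 bears a para-hydroxyphenyl ring. In the cyclopentadiene, C7 and C4 are the outer carbons of the diene, C9 and C2 are the inner ones, and a methylene group links C7 to C4. The diphenylsquaramide stands on both sides of the arrow with the same structure. Between the drawn sides, C1-C7 and C3-C4 form. C3-C1 drops to a single bond, C7-C9 falls to a single bond, C2-C4 becomes a single bond, and C9-C2 becomes a double bond. A ring closes through C1, C3, C4, C2, C9 and C7. Behind both geometries and energies stands a neural network potential named OrbMol v2. The potential imitates ωB97M-V with def2-TZVPD. A small network taught on similar steps at the potential's target DFT level corrected both geometries and energies.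

The drawing leaves questions open. Does the carbon bearing the aromatic ring or the carbon bearing the carbonyl group stand nearer its partner at the saddle point? How far have the drawn double and single bonds changed in that same picture? At the transition state, C3-C4 at the saddle, 2.33 Å, is longer than C1-C7, 2.05 Å. Beside these lengths stand C1-C7 at 1.57 Å in the path's last minimum and C3-C4 at 1.56 Å at the product end of the path.

As for how far each bond has changed, Wiberg bond orders are those of GFN2-xTB. The new bonds have a bond order of 0.41 for C1-C7 in the transition state and a bond order of 0.26 for C3-C4. The alkene bond of the substrate has a bond order of 1.37 for C3-C1. The cyclopentadiene ring has a bond order of 1.40 for C7-C9, a bond order of 1.42 for C9-C2 and a bond order of 1.48 for C2-C4.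

How large is the barrier, and where does the step end? For the energies, barriers count from the path's first minimum, as gas-phase electronic energy; at the reactant end the molecules form a single complex. The step has an 18.8 kcal/mol barrier. It closes with a reaction energy of -22.0 kcal/mol between the path's two minima, where the products remain together as one complex. Only one starting conformer and arrangement of the partners was followed. The drawing leaves out a hydrogen bond from a hydrogen on nitrogen of the diphenylsquaramide to a carbonyl oxygen (two bonds from C3), present at the end. Not drawn is a hydrogen bond at the start and at the saddle point, from another hydrogen on nitrogen of the diphenylsquaramide to a carbonyl oxygen of the substrate (four bonds from C3). The carbonyl group on the alkene lies under the diene (endo), and the other approach is not told here.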